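Exam question: trace the reaction `CC(=O)N(C)[C:2]1=[C:3](C)[CH2:7][S@@:5](=O)[O:8][CH2:6]1>>CC(=O)N(C)[C:2]([C:3](C)=[CH2:7])=[CH2:6].O=[S:5]=[O:8]` from its reactant end to its product end, and state how high its barrier is.

C7-S5 and C6-O8 have to break. These are the two bonds that go, and no two atoms that stand apart in the reactant become bonded to each other. The reactant `CC(=O)N(C)[C:2]1=[C:3](C)[CH2:7][S@@:5](=O)[O:8][CH2:6]1` is a ring of six atoms, running C2, C3, C7, S5, O8, C6 and back to C2. The ring holds one carbon-carbon double bond, C3-C2. C2 carries the amide nitrogen, which bears a methyl group and an acetyl group, and C3 carries a methyl group. C7 and C6 are the two methylene ends of the ring, C7 bonded to S5 and C6 bonded to O8. S5 also holds an unlabelled oxygen by a double bond. No hydrogen moves: C7 and C6 each keep their two hydrogens.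

S5 and O8 leave with that unlabelled oxygen as sulfur dioxide, `O=[S:5]=[O:8]`, where O8-S5 rises to a double bond. The carbon skeleton that remains is the diene `[CH2:7]=[C:3](C)[C:2](=[CH2:6])N(C)C(C)=O`. In it, C7-C3 rises to a double bond, C2-C6 rises to a double bond, and C3-C2 drops to a single bond.

As drawn, from left to right, this step is a retro-hetero-Diels-Alder loss of sulfur dioxide from a sultine to a diene. The path runs in one stage.

Now the path itself. For all that comes next, the level is B3LYP-D3(BJ)/def2-SVP in the gas phase, the energies are given in electronic energy and a barrier is counted from the minimum at the reactant end of the path, unless something else is named. The path computed for this step runs through the exo saddle point, though the endo one is lower in energy. Throughout, the bond orders are of Wiberg's kind, in the IAO basis.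

The atoms to watch are C7, S5, C6 and O8. 1% into the stretch of the path in which the bonds change, the electronic energy at B3LYP-D3(BJ)/def2-SVP in the gas phase stands at 3.4 kcal/mol above the minimum at the reactant end of the path; C7-S5 is 1.99 Å long (bond order 0.75), C6-O8 is 1.46 Å long (0.90).

Where does the transition state lie? The transition state lies at 42% of the stretch of the path in which the bonds change.

How far have the two breaking bonds come at the transition state? Early or late is judged here by the bond orders: on average the two breaking bonds have come 53% of their way at the transition state (early under 40%, late over 60%), which makes it central; the place on the way, in per cent of the stretch, is a second measure.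

In the calculation, the transition state stands at a barrier of 18.7 kcal/mol at B3LYP-D3(BJ)/def2-SVP in the gas phase, in electronic energy, above the minimum at the reactant end of the path. Beside it, the computed value is a barrier of 24.4 kcal/mol at ωB97M-V/def2-TZVP//B3LYP-D3(BJ)/def2-SVP in the gas phase, in electronic energy, above the minimum at the reactant end of the path.

Do C6-O8 and C7-S5 change together or one after the other? Along the path C6-O8 and C7-S5 change together.

Next on the path, C7-S5 and C6-O8 are again the bonds to read. 50% into the stretch of the path in which the bonds change, the electronic energy at B3LYP-D3(BJ)/def2-SVP in the gas phase stands at 18.1 kcal/mol above the minimum at the reactant end of the path; C7-S5 is 2.33 Å long (bond order 0.36), C6-O8 is 2.06 Å long (0.30). At 50% of that stretch the path is not yet at its end: the energy there lies 13.0 kcal/mol above the minimum at the product end of the path. The calculation gives a reaction energy of 5.1 kcal/mol at B3LYP-D3(BJ)/def2-SVP in the gas phase, in electronic energy, between the minima at the two ends of the path.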